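`c1ccc([N+:5](=[CH2:9])[O-:1])cc1.O=[N+]([O-])[CH:6]=[CH2:4]`

Notes for later. The ring to watch has five atoms, O1, N5, C9, C4 and C6, and they come from the two molecules in `c1ccc([N+:5](=[CH2:9])[O-:1])cc1.O=[N+]([O-])[CH:6]=[CH2:4]>>O=[N+]([O-])[C@H:6]1[O:1][N:5](c2ccccc2)[CH2:9][CH2:4]1`. As drawn, from left to right, this step is a 1,3-dipolar cycloaddition of a nitrone to an alkene. On the left stands the nitrone, with a phenyl group on N5. N5 carries a formal positive charge and O1 a formal negative one, and N5 is double-bonded to C9, a methylene end. Next to it stands nitroethene, a two-carbon alkene: C4 is its methylene end, and C6 bears the nitro group and one hydrogen. On the right stands one molecule, an isoxazolidine, in which those five atoms make up a single ring. Two bonds are new there. C9-C4 joins the methylene end of the nitrone to the methylene end of the alkene, and O1-C6 joins the nitrone oxygen to the carbon bearing the nitro group. No pair of bonded atoms comes apart. C9-N5 drops to a single bond, and C4-C6 drops to a single bond. N5 and O1 stand uncharged in the product as drawn. C6 is a stereocentre there, and the drawing gives one configuration at it. For both reaction energies the reactant side's energy is taken off the product side's: a difference between the separate, relaxed molecules of the two sides; a single level serves throughout, B3LYP-D3(BJ)/def2-SVP in the gas phase, for geometries and harmonic frequencies too; throughout this class two molecules become one. The electronic reaction energy of this step, -39.9 kcal/mol, becomes -35.6 kcal/mol with zero-point energy: the correction amounts to +4.3 kcal/mol. Zero-point energy is what vibrations hold even at absolute zero; one molecule made from two has more vibrations than the two had together. Taking every class together, over 22,029 computed steps in which two molecules become one, none larger than 28 non-hydrogen atoms, +4.5 kcal/mol is the median correction, and from +3.4 kcal/mol to +5.6 kcal/mol lie four in five; where no class is known, add 4.5 kcal/mol to the electronic reaction energy and keep a margin of 1.1 kcal/mol. That count is mostly of cycloadditions, though, and a whole class of any kind can lie outside its margin. In this one class 494 steps are counted: median correction +4.2 kcal/mol, four fifths of them between +3.6 kcal/mol and +4.7 kcal/mol; this step lies inside that range. The class's rule gives a further step's reaction energy with zero-point energy as its electronic reaction energy plus 4.2 kcal/mol, give or take 0.6 kcal/mol (how far that range reaches from its median); a margin here is on the correction alone, not on the reaction energy's own accuracy. On this step, by the count of molecules alone, -39.9 kcal/mol plus 4.5 kcal/mol gives -35.4 kcal/mol, 0.2 kcal/mol from the computed -35.6 kcal/mol: inside the count's margin of 1.1 kcal/mol. With the class known, -39.9 kcal/mol plus 4.2 kcal/mol comes to -35.7 kcal/mol, which leaves 0.1 kcal/mol to the computed -35.6 kcal/mol, inside the class's margin of 0.6 kcal/mol; of the two the class's rule lands nearer.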